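I read the structures first. The reaction as drawn is `C=CC[N:5]=[N+:8]=[N-:2].FC(F)[C:7]#[CH:1]>>C=CC[n:5]1[n:8][n:2][c:7](C(F)F)[cH:1]1`. The azide `C=CC[N:5]=[N+:8]=[N-:2]` carries an allyl group on N5. N2 is its free end, and N8 sits between them. The alkyne has a hydrogen on C1 and the difluoromethyl group on C7. The other member puts an oxazol-2-yl ring on C7 instead, as in `[CH:1]#[C:7]c1ncco1`. Nothing else differs. I fix the place of the change: it stands directly on C7, an atom that gains a bond. Two bonds form, N5-C1 and N2-C7, and a ring of five atoms closes.

What would the group do to the barrier? The forecaster reasoned that the difluoromethyl group would pull electrons through the sigma framework only. It expected that group to offer no pi system at C7. It thought the oxazol-2-yl ring would conjugate with the alkyne and lower its empty orbital more effectively. The forecaster concluded that the oxazol-2-yl member would have the lower barrier. It expected the gap to stay moderate, since both groups should withdraw in some sense.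

Unless something else is named, an energy here is an electronic energy at ωB97M-V/def2-TZVP on geometries from B3LYP-D3(BJ)/def2-SVP in the gas phase and a barrier is counted from the separated molecules. The blind forecast that the oxazol-2-yl member would have the lower barrier does not hold: the barrier in electronic energy above the separated molecules at ωB97M-V/def2-TZVP//B3LYP-D3(BJ)/def2-SVP in the gas phase for the difluoromethyl member, 16.7 kcal/mol, is lower than that for the oxazol-2-yl member, 18.5 kcal/mol. For the gap, the blind forecast of 2.0 kcal/mol for the gap by which the oxazol-2-yl member would lie below the other, both barriers taken in electronic energy above the separated molecules at ωB97M-V/def2-TZVP//B3LYP-D3(BJ)/def2-SVP in the gas phase, came out 3.8 kcal/mol too large. With the group changed on C7, the barrier in electronic energy above the separated molecules at ωB97M-V/def2-TZVP//B3LYP-D3(BJ)/def2-SVP in the gas phase of the difluoromethyl member lies 1.8 kcal/mol below that of the oxazol-2-yl member.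

Now I look inside each transition state. Bond orders are Wiberg bond orders in the IAO basis and charges are IAO charges, at B3LYP-D3(BJ)/def2-SVP. The group sits on C7. I ask about N2-C7, then N5-C1, one member at a time. At the transition state of the difluoromethyl member, N5-C1 and N2-C7 are about equally far along. N5-C1 and N2-C7 are about equally far along at the transition state of the oxazol-2-yl member. Where does each saddle point sit on its path? The transition state is early in both members. Next I set the two members side by side at that point. The two members are about the same in the mean share of their change in bond order that the two forming bonds have made, the charge on N5, the charge on N2, the charge on C1 and the charge on C7, all at the transition state.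

How evenly do the two bonds change? The synchronicity at the transition state of the difluoromethyl member, 0.94, is larger than that at the transition state of the oxazol-2-yl member, 0.88. Where does the step end? The reaction energy in electronic energy between the separate, relaxed molecules of the two sides at ωB97M-V/def2-TZVP//B3LYP-D3(BJ)/def2-SVP in the gas phase for the oxazol-2-yl member, -78.9 kcal/mol, is higher than that for the difluoromethyl member, -80.1 kcal/mol. One more pair of barriers remains for me to check. The barrier in electronic energy above the separated molecules at B3LYP-D3(BJ)/def2-SVP in the gas phase for the oxazol-2-yl member, 13.0 kcal/mol, is higher than that for the difluoromethyl member, 11.0 kcal/mol.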